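Question: how high is the barrier for loss of `N=O` from `CCNONC`, and how does the number differ among the levels applied to this saddle point?

Read the reactant `C[NH:8][O:6][NH:4][CH2:9]C` as drawn. O6 sits in the middle of the chain, bonded to a nitrogen on each side. N8 carries a methyl group and one hydrogen. N4 carries one hydrogen and the methylene carbon C9, which belongs to an ethyl group. The products are the amine `C[NH:8][CH2:9]C` and the small fragment `[O:6]=[NH:4]`. To get there, C9 has to leave N4 and attach to N8: C9-N4 breaks, N8-O6 breaks, and C9-N8 forms. N4-O6, drawn single in the reactant, rises to a double bond in the fragment that departs. The whole change is `C[NH:8][O:6][NH:4][CH2:9]C>>C[NH:8][CH2:9]C.[O:6]=[NH:4]`.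

The four labelled atoms N8, O6, N4 and C9 are the reacting atoms, and at the saddle point they form a ring of four atoms. The saddle point and the minima on both sides of it were optimised at B3LYP-D3(BJ)/def2-SVP; each further level is a single point on those structures.

Two things are open. How high does the saddle point stand above the reactant minimum? What is left between the two ends of the path?

A word on convention comes in here: what follows is electronic energy at B3LYP-D3(BJ)/def2-SVP in the gas phase wherever nothing else is named, with each barrier counted from the minimum at the reactant end of the path.

On the height of the saddle point, keeping the structures of the saddle point and of the minima on both sides as B3LYP-D3(BJ)/def2-SVP gave them, the barrier in electronic energy above the minimum at the reactant end of the path in the gas phase is 83.8 kcal/mol at B3LYP-D3(BJ)/def2-SVP, 88.3 kcal/mol at M06-2X/def2-TZVP and 86.9 kcal/mol at ωB97M-V/def2-TZVP.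

Next the two ends of the path. The geometry's own level yields a reaction energy of -0.5 kcal/mol in electronic energy between the minima at the two ends of the path at B3LYP-D3(BJ)/def2-SVP in the gas phase. The second level in the series returns a reaction energy of 1.0 kcal/mol in electronic energy between the minima at the two ends of the path at M06-2X/def2-TZVP//B3LYP-D3(BJ)/def2-SVP in the gas phase. With the third, the calculation finds a reaction energy of 0.1 kcal/mol in electronic energy between the minima at the two ends of the path at ωB97M-V/def2-TZVP//B3LYP-D3(BJ)/def2-SVP in the gas phase.

Now the shifts of the barrier against the geometry's own level, in the same order of levels. Going from B3LYP-D3(BJ)/def2-SVP to M06-2X/def2-TZVP//B3LYP-D3(BJ)/def2-SVP, in electronic energy in the gas phase, raises the barrier, counted from the minimum at the reactant end of the path, by 4.5 kcal/mol. Going from B3LYP-D3(BJ)/def2-SVP to ωB97M-V/def2-TZVP//B3LYP-D3(BJ)/def2-SVP, in electronic energy in the gas phase, raises the barrier, counted from the minimum at the reactant end of the path, by 3.1 kcal/mol.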